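The reaction as drawn is `[CH:9]#[N+:6][CH2-:5].COc1ccc(C[C:4]#[CH:1])cc1>>COc1ccc(C[C:4]2=[CH:1][CH2:5][N:6]=[CH:9]2)cc1`. In the three-atom partner, C9 carries one hydrogen and is triply bonded to the positively charged N6, and C5 is a methylene end with the formal negative charge, bonded to N6. In the alkyne, C1 is the terminal carbon with its one hydrogen, and C4 carries a methylene group that links it to a benzene ring with a methoxy group in the para position. The step drawn here, read from left to right, is a 1,3-dipolar cycloaddition of a nitrile ylide to an alkyne. Two bonds form, C9-C4 and C5-C1. The product holds a five-membered ring with one nitrogen, one carbon-nitrogen double bond and one carbon-carbon double bond.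

From these structures the forecaster reasoned that the dipole would match both frontier orbitals of a simple alkyne. The forecaster argued that the benzyl group on C4 would neither raise nor lower the barrier appreciably. It judged that the methoxyaryl group would be too remote to matter electronically. The forecaster reasoned that a dipole this unstable should start bonding after limited distortion. For the reaction energy, the forecaster reasoned that two pi bonds would be traded for two carbon-carbon sigma bonds and that the charge-separated dipole would be consumed. The forecaster judged that the product ring would gain no special stabilization, but that the bond balance should still favour the product.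

For the energies that come next, barriers are counted from the separated molecules; unless something else is named they are given in electronic energy, in the gas phase, at ωB97M-V/def2-TZVP//B3LYP-D3(BJ)/def2-SVP. The calculation arrives at a barrier in electronic energy above the separated molecules at ωB97M-V/def2-TZVP//B3LYP-D3(BJ)/def2-SVP in the gas phase that comes to 8.4 kcal/mol. The blind forecast of 7.0 kcal/mol for the barrier in electronic energy above the separated molecules at ωB97M-V/def2-TZVP//B3LYP-D3(BJ)/def2-SVP in the gas phase came out 1.4 kcal/mol too low, which counts as a hit.

Zero-point energy enters next, giving a barrier in electronic energy with zero-point energy above the separated molecules at ωB97M-V/def2-TZVP//B3LYP-D3(BJ)/def2-SVP in the gas phase that comes to 9.4 kcal/mol. Enthalpy brings a barrier in enthalpy above the separated molecules at ωB97M-V/def2-TZVP//B3LYP-D3(BJ)/def2-SVP in the gas phase that comes to 8.9 kcal/mol. The step to free energy brings a barrier in free energy (harmonic, 1 atm) above the separated molecules at ωB97M-V/def2-TZVP//B3LYP-D3(BJ)/def2-SVP in the gas phase that comes to 21.1 kcal/mol. The treatment of low modes after Grimme gives each vibration an entropy between that of a harmonic oscillator and that of a free rotor, closer to the rotor the softer the vibration, while zero-point energy and enthalpy stay harmonic. That treatment yields a barrier in free energy (low modes after Grimme, 1 atm) above the separated molecules at ωB97M-V/def2-TZVP//B3LYP-D3(BJ)/def2-SVP in the gas phase that comes to 21.7 kcal/mol. A change of standard state brings a barrier in free energy (harmonic, 1 M) above the separated molecules at ωB97M-V/def2-TZVP//B3LYP-D3(BJ)/def2-SVP in the gas phase that comes to 19.2 kcal/mol. The same change under the treatment of low modes brings a barrier in free energy (low modes after Grimme, 1 M) above the separated molecules at ωB97M-V/def2-TZVP//B3LYP-D3(BJ)/def2-SVP in the gas phase that comes to 19.8 kcal/mol.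

Turning to the level of theory, on the geometries optimised at B3LYP-D3(BJ)/def2-SVP, the saddle point's and those of the minima on both sides, the barrier in electronic energy above the separated molecules in the gas phase comes to 6.1 kcal/mol at B3LYP-D3(BJ)/def2-SVP, 10.7 kcal/mol at B3LYP/6-31G(d), 8.5 kcal/mol at ωB97X-D/def2-SVP and 8.4 kcal/mol at ωB97M-V/def2-TZVP. Going from B3LYP-D3(BJ)/def2-SVP to B3LYP/6-31G(d)//B3LYP-D3(BJ)/def2-SVP, in electronic energy in the gas phase, raises the barrier, counted from the separated molecules, by 4.6 kcal/mol. Likewise, going from B3LYP-D3(BJ)/def2-SVP to ωB97X-D/def2-SVP//B3LYP-D3(BJ)/def2-SVP, in electronic energy in the gas phase, raises the barrier, counted from the separated molecules, by 2.4 kcal/mol.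

The step leads to a reaction energy in electronic energy between the minima at the two ends of the path at ωB97M-V/def2-TZVP//B3LYP-D3(BJ)/def2-SVP in the gas phase that comes to -90.3 kcal/mol. Beside it stands a reaction energy in electronic energy between the minima at the two ends of the path at B3LYP-D3(BJ)/def2-SVP in the gas phase that comes to -86.4 kcal/mol. The calculation also holds a reaction energy in electronic energy between the separate, relaxed molecules of the two sides at ωB97M-V/def2-TZVP//B3LYP-D3(BJ)/def2-SVP in the gas phase that comes to -95.4 kcal/mol. The blind forecast of -60.0 kcal/mol for the reaction energy in electronic energy between the separate, relaxed molecules of the two sides at ωB97M-V/def2-TZVP//B3LYP-D3(BJ)/def2-SVP in the gas phase came out 35.4 kcal/mol too high.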